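Consider `C[Si](C)(C)O[C:9]1=[CH:4][C@@H:5](C)[S:3](=O)(=O)[CH2:7]1>>C[Si](C)(C)O[C:9](/[CH:4]=[CH:5]/C)=[CH2:7].O=[S:3]=O`, the trimethylsiloxy member, and `C[C@@H:5]1[CH:4]=[C:9](c2ncco2)[CH2:7][S:3]1(=O)=O>>C/[CH:5]=[CH:4]/[C:9](c1ncco1)=[CH2:7].O=[S:3]=O`, the oxazol-2-yl member. Taken from left to right as drawn, each of the two reactions is a cheletropic loss of sulfur dioxide from a 3-sulfolene to a diene. The single change between the two structures is the group on C9: the trimethylsiloxy member has a trimethylsiloxy group there, bound through its oxygen, and the oxazol-2-yl member has an oxazol-2-yl group, bound through the ring carbon that lies between the ring's nitrogen and oxygen. The left-hand side of each reaction is one molecule, a five-membered ring containing a sulfur atom that bears two oxygens and a carbon that bears a methyl group. The right-hand side is two molecules: an open-chain diene and sulfur dioxide. Within the ring, S3 is bonded to C5 and C7, and C9 is doubly bonded to C4. In both reactions C5-S3 and C7-S3 break, and S3 stands in sulfur dioxide on the right. C5-C4 rises to a double bond, C9-C7 rises to a double bond, and C4-C9 drops to a single bond. The changed group stands on C9 on both sides, directly on an atom whose bonds change. C9 holds no bond to S3; it is bonded to C7, one of the two carbons that lose their bond to S3. Right-hand side less left-hand side, taken between the separate, relaxed molecules of the two sides: that is either member's reaction energy; the four numbers rest on the structures optimised at B3LYP-D3(BJ)/def2-SVP, on which the harmonic frequencies are computed at the same level; reaction energies are ranked with their signs, the more negative being the lower, and not ranked at 1.0 kcal/mol or less apart; neither the level nor the medium changes: each number is a reaction energy at B3LYP-D3(BJ)/def2-SVP in the gas phase; the zero-point-corrected energy of a molecule is its electronic energy together with what its harmonic vibrations hold at absolute zero. In electronic energy the trimethylsiloxy member shows a reaction energy of 8.6 kcal/mol, the oxazol-2-yl member one of 10.0 kcal/mol; the trimethylsiloxy member's reaction energy is the lower of the two, by 1.4 kcal/mol. The trimethylsiloxy member has a reaction energy of 4.6 kcal/mol in the zero-point-corrected energy, the oxazol-2-yl member one of 6.4 kcal/mol; the trimethylsiloxy member's reaction energy is the lower of the two, by 1.8 kcal/mol. Subtracting the trimethylsiloxy member's reaction energy from the oxazol-2-yl member's gives the energy of a formal exchange: the oxazol-2-yl member's reaction forwards, the trimethylsiloxy member's backwards. The shifts from electronic energy to the zero-point-corrected energy are -4.0 kcal/mol (the trimethylsiloxy member) and -3.6 kcal/mol (the oxazol-2-yl member): the difference goes from +1.4 kcal/mol to +1.8 kcal/mol, a change of 0.4 kcal/mol. From 286 reactions of this class 406 pairs were formed and counted: a pair's difference changes by a median of 0.2 kcal/mol, against 3.5 kcal/mol for a reaction energy alone, both as sizes; in eight pairs out of ten the change is 0.3 kcal/mol or less; for the 299 pairs that can be ranked in electronic energy, the ranking in the zero-point-corrected energy is the same in 292, reversed in none and too close to call in 7; this pair was itself counted for the class. If a further pair from the class is to be judged, carry the difference in electronic energy over unchanged; eight times out of ten the difference in the zero-point-corrected energy lies within 0.3 kcal/mol of that; in 292 of the 299 ranked pairs the lower member stays the same; one reaction energy alone shifts by 3.5 kcal/mol in the median, at least double the 0.2 kcal/mol of a difference; whether the harmonic treatment is right in itself, these counts do not say. Held against that rule, this pair's difference changes by 0.4 kcal/mol, outside the rule's 0.3 kcal/mol; the ranking is the same both times: the trimethylsiloxy member lies lower in electronic energy and in the zero-point-corrected energy.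

How often such an estimate holds was counted on some computed cases of the class; for further cases it may hold less often.

On the same geometries the more reliable ωB97M-V/def2-TZVP gives electronic reaction energies of +16.6 kcal/mol for the trimethylsiloxy member and +19.1 kcal/mol for the oxazol-2-yl member.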